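`COC[C@:9]1(C)[CH:7]=[CH:8][CH2:2][S:4]1(=O)=O`

The bonds at stake are C9-S4, C2-S4, C9-C7, C8-C2 and C7-C8, and the drawing sets them out: `COC[C@:9]1(C)[CH:7]=[CH:8][CH2:2][S:4]1(=O)=O>>COC/[C:9](C)=[CH:7]\[CH:8]=[CH2:2].O=[S:4]=O`. Read from left to right, C9-S4 and C2-S4 both break, and S4 leaves with its two oxygens. C9-C7 rises to a double bond, C8-C2 rises to a double bond, and C7-C8 drops to a single bond. The drawn ring has five atoms, and it is gone on the right-hand side. C9 carries a methyl group and a methoxymethyl group, and both stay on it.

As drawn, from left to right, this step is a cheletropic loss of sulfur dioxide from a 3-sulfolene to a diene.

What has to be known before anyone quotes a barrier for this step? Which kind of energy is meant, where does the count begin, and how far apart do the answers lie? A sceptic wants those terms named before any number. What follows is electronic energy at ωB97M-V/def2-TZVP on geometries from B3LYP-D3(BJ)/def2-SVP in the gas phase wherever nothing else is named, with each barrier counted from the reactant at its lowest located minimum.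

How high, then, is the saddle point on those terms? The calculation finds a barrier of 39.2 kcal/mol in electronic energy above the reactant at its lowest located minimum at ωB97M-V/def2-TZVP//B3LYP-D3(BJ)/def2-SVP in the gas phase. That figure is bare electronic energy; what happens once the molecule's vibrations enter? Zero-point energy is the vibrational energy that a molecule keeps even in its lowest state. With it included, the step carries a barrier of 37.6 kcal/mol in electronic energy with zero-point energy above the reactant at its lowest located minimum at ωB97M-V/def2-TZVP//B3LYP-D3(BJ)/def2-SVP in the gas phase.

Now the thermal terms: what does enthalpy do to the count? The same saddle point shows a barrier of 37.8 kcal/mol in enthalpy above the reactant at its lowest located minimum at ωB97M-V/def2-TZVP//B3LYP-D3(BJ)/def2-SVP in the gas phase. And free energy, taken with every mode harmonic? Here the step carries a barrier of 37.1 kcal/mol in free energy (harmonic, 1 atm) above the reactant at its lowest located minimum at ωB97M-V/def2-TZVP//B3LYP-D3(BJ)/def2-SVP in the gas phase. Does the treatment of the low modes alter that? The reworked count comes to a barrier of 37.0 kcal/mol in free energy (low modes after Grimme, 1 atm) above the reactant at its lowest located minimum at ωB97M-V/def2-TZVP//B3LYP-D3(BJ)/def2-SVP in the gas phase. One question on the kinds remains: what does the standard state do? For the harmonic count it brings a barrier of 37.1 kcal/mol in free energy (harmonic, 1 M) above the reactant at its lowest located minimum at ωB97M-V/def2-TZVP//B3LYP-D3(BJ)/def2-SVP in the gas phase. For the reworked low modes it brings a barrier of 37.0 kcal/mol in free energy (low modes after Grimme, 1 M) above the reactant at its lowest located minimum at ωB97M-V/def2-TZVP//B3LYP-D3(BJ)/def2-SVP in the gas phase.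

So much for the kind of energy; the starting point is still open. Every figure so far begins at the reactant's lowest minimum, yet the path has a minimum of its own at its reactant end. Does the number stay put when the count begins there? That start yields a barrier of 30.6 kcal/mol in electronic energy above the minimum at the reactant end of the path at ωB97M-V/def2-TZVP//B3LYP-D3(BJ)/def2-SVP in the gas phase.

Where does the step lead? The step closes with a 3.5 kcal/mol reaction energy in electronic energy between the minima at the two ends of the path at ωB97M-V/def2-TZVP//B3LYP-D3(BJ)/def2-SVP in the gas phase. Beside it stands a -8.1 kcal/mol reaction energy in electronic energy between the minima at the two ends of the path at B3LYP-D3(BJ)/def2-SVP in the gas phase.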